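`COC(=O)C[C:9]#[C:2][CH2:6][O:5][S:1]c1ccccc1`

The sulfur atom S1 carries a phenyl ring and a single bond to O5. O5 is bonded to the methylene carbon C6, and C6 is attached to the alkyne carbon C2. The other alkyne carbon, C9, bears a methylene group that leads on to a methyl ester. The step as drawn is `COC(=O)C[C:9]#[C:2][CH2:6][O:5][S:1]c1ccccc1>>COC(=O)C[C:9](=[C:2]=[CH2:6])[S@:1](c1ccccc1)=[O:5]`. As drawn, from left to right, this step is a [2,3]-sigmatropic rearrangement of a propargylic sulfenate to an allenyl sulfoxide. Reading across the arrow, C9-S1 forms and C6-O5 breaks. In the same step, C2-C6 rises to a double bond and O5-S1 rises to a double bond, and the triple bond C9-C2 drops to a double bond. At the saddle point the reacting atoms form a ring of five atoms.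

The saddle point and the minima on both sides were optimised at B3LYP-D3(BJ)/def2-SVP, and every other level is a single point on those geometries. How high is the barrier to this step, and how far does that number differ from one level to the next? On which side of zero does the reaction energy lie at each level? The setting, unless another is named: electronic energy, B3LYP-D3(BJ)/def2-SVP, the gas phase, with a barrier measured from the reactant at its lowest located minimum.

The first comparison concerns the dispersion term. At B3LYP-D3(BJ)/def2-SVP, in electronic energy, the D3(BJ) dispersion term moves the barrier, counted from the reactant at its lowest located minimum, by 0.5 kcal/mol: the two values count as about the same. The second comparison goes to a further level. From B3LYP-D3(BJ)/def2-SVP to ωB97M-V/def2-TZVP//B3LYP-D3(BJ)/def2-SVP the barrier, counted from the reactant at its lowest located minimum, rises by 1.6 kcal/mol; both barriers are in electronic energy in the gas phase. The barriers themselves come in the same order of levels. With the saddle point and the minima on both sides kept as optimised at B3LYP-D3(BJ)/def2-SVP, the barrier in electronic energy above the reactant at its lowest located minimum in the gas phase comes to 21.4 kcal/mol at B3LYP-D3(BJ)/def2-SVP, 20.9 kcal/mol at B3LYP/def2-SVP and 23.0 kcal/mol at ωB97M-V/def2-TZVP.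

The end points of the step remain to be placed. For the passage from the sulfenate to the sulfoxide, the geometry's own level returns a 4.9 kcal/mol reaction energy in electronic energy between the reactant and the product, each at its lowest located minimum at B3LYP-D3(BJ)/def2-SVP in the gas phase. The first single point yields a 6.2 kcal/mol reaction energy in electronic energy between the reactant and the product, each at its lowest located minimum at B3LYP/def2-SVP//B3LYP-D3(BJ)/def2-SVP in the gas phase. The remaining single point comes to a -3.6 kcal/mol reaction energy in electronic energy between the reactant and the product, each at its lowest located minimum at ωB97M-V/def2-TZVP//B3LYP-D3(BJ)/def2-SVP in the gas phase.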